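Let us put the step on the board: `C[Si](C)(C)[C@@H:5]1[C:9](=O)[CH:6]=[C:1]1c1ncco1>>C[Si](C)(C)/[CH:5]=[C:1](/c1ncco1)[CH:6]=[C:9]=O`. The reactant holds a four-membered carbon ring. C5 carries the trimethylsilyl group and one hydrogen. Next to it stands C9, the carbonyl carbon. C1 carries the oxazole ring, attached through that ring's carbon between nitrogen and oxygen, and C6 carries one hydrogen. C1 is joined to C5 and, by the ring double bond, to C6. Reading across the arrow, C9-C5 breaks, C6-C1 drops to a single bond, C1-C5 rises to a double bond and C9-C6 rises to a double bond.

The step drawn here, read from left to right, is an electrocyclic ring opening of a cyclobutenone to a vinylketene.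

What would a forecaster make of these structures? The forecaster reasoned that the trimethylsilyl group on C5 should stabilise the transition state. It reasoned that the oxazole ring on C1 should stabilise the product and partly the transition state too. The barrier should then sit below that of the unsubstituted ring. The forecaster judged that the conjugation gained with the oxazole ring and the silyl alkene should outweigh the intrinsic cost. The reaction should then run downhill.

Now we want a number for the climb, and a number needs a convention. Barriers are counted from the reactant at its lowest located minimum; unless something else is named they are given in electronic energy, in the gas phase, at ωB97M-V/def2-TZVP//B3LYP-D3(BJ)/def2-SVP. The calculation gives a 25.0 kcal/mol barrier in electronic energy above the reactant at its lowest located minimum at ωB97M-V/def2-TZVP//B3LYP-D3(BJ)/def2-SVP in the gas phase. The blind forecast of 26.0 kcal/mol for the barrier in electronic energy above the reactant at its lowest located minimum at ωB97M-V/def2-TZVP//B3LYP-D3(BJ)/def2-SVP in the gas phase came out 1.0 kcal/mol too high, which counts as a hit.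

That figure is one kind of energy among several, and we can walk along the others. Zero-point energy is the vibrational energy that a molecule keeps even at absolute zero. With that term included we have a 23.5 kcal/mol barrier in electronic energy with zero-point energy above the reactant at its lowest located minimum at ωB97M-V/def2-TZVP//B3LYP-D3(BJ)/def2-SVP in the gas phase. Enthalpy comes next, with a 23.5 kcal/mol barrier in enthalpy above the reactant at its lowest located minimum at ωB97M-V/def2-TZVP//B3LYP-D3(BJ)/def2-SVP in the gas phase. For free energy we write a 23.5 kcal/mol barrier in free energy (harmonic, 1 atm) above the reactant at its lowest located minimum at ωB97M-V/def2-TZVP//B3LYP-D3(BJ)/def2-SVP in the gas phase. With the low modes treated apart we write a 23.5 kcal/mol barrier in free energy (low modes after Grimme, 1 atm) above the reactant at its lowest located minimum at ωB97M-V/def2-TZVP//B3LYP-D3(BJ)/def2-SVP in the gas phase. The harmonic route with the other standard state gives a 23.5 kcal/mol barrier in free energy (harmonic, 1 M) above the reactant at its lowest located minimum at ωB97M-V/def2-TZVP//B3LYP-D3(BJ)/def2-SVP in the gas phase. The low-mode route with that standard state gives a 23.5 kcal/mol barrier in free energy (low modes after Grimme, 1 M) above the reactant at its lowest located minimum at ωB97M-V/def2-TZVP//B3LYP-D3(BJ)/def2-SVP in the gas phase. We can also look at this from the level that made the geometries. Going from electronic energy to free energy (harmonic, 1 atm) at B3LYP-D3(BJ)/def2-SVP in the gas phase lowers the barrier, counted from the reactant at its lowest located minimum, by 1.5 kcal/mol.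

Now we keep the same structures and change the method. The barrier in electronic energy above the reactant at its lowest located minimum in the gas phase, always with the saddle point and the minima on both sides as optimised at B3LYP-D3(BJ)/def2-SVP, comes to 23.2 kcal/mol at B3LYP-D3(BJ)/def2-SVP, 26.3 kcal/mol at M06-2X/6-31G(d), 26.3 kcal/mol at ωB97X-D/def2-TZVP and 25.0 kcal/mol at ωB97M-V/def2-TZVP. Two of these can be set against the geometry's own level. Set against B3LYP-D3(BJ)/def2-SVP, M06-2X/6-31G(d)//B3LYP-D3(BJ)/def2-SVP raises the barrier, counted from the reactant at its lowest located minimum, by 3.1 kcal/mol, both in electronic energy in the gas phase. Set against B3LYP-D3(BJ)/def2-SVP, ωB97X-D/def2-TZVP//B3LYP-D3(BJ)/def2-SVP raises the barrier, counted from the reactant at its lowest located minimum, by 3.2 kcal/mol, both in electronic energy in the gas phase.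

Then the surroundings of the molecule come in. Going from the gas phase to a conductor-like polarizable continuum model of acetonitrile at B3LYP-D3(BJ)/def2-SVP, in electronic energy, moves the barrier, counted from the reactant at its lowest located minimum, by 1.0 kcal/mol, which counts as about the same. Going from the gas phase to the SMD (solvation model based on density) continuum model of acetonitrile at B3LYP-D3(BJ)/def2-SVP, in electronic energy, raises the barrier, counted from the reactant at its lowest located minimum, by 1.2 kcal/mol. Going from the gas phase to a conductor-like polarizable continuum model of toluene at B3LYP-D3(BJ)/def2-SVP, in electronic energy, moves the barrier, counted from the reactant at its lowest located minimum, by 0.5 kcal/mol, which counts as about the same.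

Where does the step lead? The path shows a reaction energy of 2.4 kcal/mol in electronic energy between the minima at the two ends of the path at ωB97M-V/def2-TZVP//B3LYP-D3(BJ)/def2-SVP in the gas phase. We also note a reaction energy of 1.4 kcal/mol in electronic energy between the minima at the two ends of the path at B3LYP-D3(BJ)/def2-SVP in the gas phase. We write down a reaction energy of 0.8 kcal/mol in electronic energy between the separate, relaxed molecules of the two sides at ωB97M-V/def2-TZVP//B3LYP-D3(BJ)/def2-SVP in the gas phase. The blind forecast of -2.0 kcal/mol for the reaction energy in electronic energy between the separate, relaxed molecules of the two sides at ωB97M-V/def2-TZVP//B3LYP-D3(BJ)/def2-SVP in the gas phase came out 2.8 kcal/mol too low.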